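`[N-:4]=[N+:6]=[O:2].C/[CH:3]=[CH:8]\C=O`

On the carbon-carbon double bond C8-C3, C8 carries a carbonyl group and C3 a methyl group. The other partner is a chain of three atoms, N4, N6 and O2, with N6 in the middle. The step is drawn as `[N-:4]=[N+:6]=[O:2].C/[CH:3]=[CH:8]\C=O>>C[C@H:3]1[N:4]=[N:6][O:2][C@H:8]1C=O`.

As drawn, from left to right, this step is a 1,3-dipolar cycloaddition of nitrous oxide to an alkene.

Which bonds change? O2-C8 forms, N4-C3 forms and a ring of five atoms closes. O2-N6 and C8-C3 each drop to a single bond. At the transition state the reacting atoms form a ring of five atoms in the s-cis arrangement: the oxygen of the carbonyl group lies on the same side of its bond to C8 as the double bond C8-C3.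

What should this cost, judged from the structures alone? The forecaster reasoned that nitrous oxide was a poor dipole. It reasoned that this stable linear molecule would cost a lot to bend. It expected the carbonyl group on C8 to lower the barrier somewhat. The forecaster judged that the bending of the dipole would still outweigh that help.

What should the step give back? The forecaster reasoned that two strong sigma bonds would be made at the expense of the carbon-carbon pi bond and the delocalization in the dipole. It expected the weak nitrogen-oxygen bond of the ring and the lost conjugation to limit the gain, and it expected the step to run downhill.

How high is the saddle point? Unless something else is named, barriers are counted from the separated molecules and given in electronic energy, in the gas phase, at ωB97M-V/def2-TZVP//B3LYP-D3(BJ)/def2-SVP. The calculation arrives at a barrier that comes to 30.4 kcal/mol in electronic energy above the separated molecules at ωB97M-V/def2-TZVP//B3LYP-D3(BJ)/def2-SVP in the gas phase. On the height of this climb, the blind forecast of 29.0 kcal/mol for the barrier in electronic energy above the separated molecules at ωB97M-V/def2-TZVP//B3LYP-D3(BJ)/def2-SVP in the gas phase proved 1.4 kcal/mol too low, which counts as a hit.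

What comes with zero-point energy? The saddle point then stands at a barrier that comes to 31.5 kcal/mol in electronic energy with zero-point energy above the separated molecules at ωB97M-V/def2-TZVP//B3LYP-D3(BJ)/def2-SVP in the gas phase. At B3LYP-D3(BJ)/def2-SVP in the gas phase, electronic energy with zero-point energy in place of electronic energy raises the barrier, counted from the separated molecules, by 1.1 kcal/mol.

What of the enthalpy? The enthalpy of activation is the heat content of the saddle point minus that of the separated molecules, with zero-point and thermal motion counted in. Here the calculation shows a barrier that comes to 30.6 kcal/mol in enthalpy above the separated molecules at ωB97M-V/def2-TZVP//B3LYP-D3(BJ)/def2-SVP in the gas phase. At B3LYP-D3(BJ)/def2-SVP in the gas phase, enthalpy in place of electronic energy moves the barrier, counted from the separated molecules, by 0.2 kcal/mol: the two values count as about the same.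

And the free energy? The saddle point stands at a barrier that comes to 42.4 kcal/mol in free energy (harmonic, 1 atm) above the separated molecules at ωB97M-V/def2-TZVP//B3LYP-D3(BJ)/def2-SVP in the gas phase. At B3LYP-D3(BJ)/def2-SVP in the gas phase, free energy (harmonic, 1 atm) in place of electronic energy raises the barrier, counted from the separated molecules, by 12.0 kcal/mol.

What do the low modes and the standard state do? The treatment of the low modes gives a barrier that comes to 42.6 kcal/mol in free energy (low modes after Grimme, 1 atm) above the separated molecules at ωB97M-V/def2-TZVP//B3LYP-D3(BJ)/def2-SVP in the gas phase. The other standard state gives a barrier that comes to 40.5 kcal/mol in free energy (harmonic, 1 M) above the separated molecules at ωB97M-V/def2-TZVP//B3LYP-D3(BJ)/def2-SVP in the gas phase, and with both changes in place there is a barrier that comes to 40.7 kcal/mol in free energy (low modes after Grimme, 1 M) above the separated molecules at ωB97M-V/def2-TZVP//B3LYP-D3(BJ)/def2-SVP in the gas phase.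

Where does the step lead? The path closes with a reaction energy that comes to -6.4 kcal/mol in electronic energy between the minima at the two ends of the path at ωB97M-V/def2-TZVP//B3LYP-D3(BJ)/def2-SVP in the gas phase. The same path also carries a reaction energy that comes to 1.6 kcal/mol in electronic energy between the minima at the two ends of the path at B3LYP-D3(BJ)/def2-SVP in the gas phase. The balance stands at a reaction energy that comes to -9.6 kcal/mol in electronic energy between the separate, relaxed molecules of the two sides at ωB97M-V/def2-TZVP//B3LYP-D3(BJ)/def2-SVP in the gas phase. The blind forecast of -14.0 kcal/mol for the reaction energy in electronic energy between the separate, relaxed molecules of the two sides at ωB97M-V/def2-TZVP//B3LYP-D3(BJ)/def2-SVP in the gas phase proved 4.4 kcal/mol too low.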